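`C1CCC([C:4]([CH:3]=[C:5]=[O:7])=[O:6])C1.C[C:9]#[CH:8]>>C[c:9]1[c:5](=[O:7])[cH:3][c:4](C2CCCC2)[o:6][cH:8]1`

`C[C:4](=[O:6])[CH:3]=[C:5]=[O:7].C[C:9]#[CH:8]>>C[c:4]1[o:6][cH:8][c:9](C)[c:5](=[O:7])[cH:3]1`

The two reactions drawn here belong to one class: read from left to right, each is a [4+2] cycloaddition of an alpha-oxoketene with an alkyne to a 4H-pyran-4-one.

The cyclopentyl member and the methyl member share the same alkyne, propyne: its terminal C8 bears hydrogen, and its inner C9 bears a methyl group that is present in both reactions. They also share the reacting frame of the alpha-oxoketene, the ketene chain of C3, C5 and O7, with C3 joined by a single bond to the carbonyl carbon C4, which holds O6. The atoms O6, C4, C3 and C5 make up the four-atom component, and C8 and C9 the two-atom component. Two bonds form in both reactions: O6-C8 and C5-C9. These close a ring through O6, C4, C3, C5, C9 and C8. No atom leaves, and no connection between atoms is lost. Within the ring, O6-C4 and C3-C5 each drop to a single bond, C4-C3 rises to a double bond, and C8-C9 drops to a double bond. The one group that is changed stands on C4: a cyclopentyl ring in the cyclopentyl member, a methyl group in the methyl member. C4 forms neither new bond; it is bonded to O6, one end of O6-C8. Each product is a pyranone with one six-membered ring, which holds one ring oxygen and one ring carbonyl group.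

For either member a barrier is the height above the separated molecules; both levels use one set of geometries, optimised at B3LYP-D3(BJ)/def2-SVP; which barrier is the lower is said only for gaps over 1.0 kcal/mol; the numbers compared are electronic energies in the gas phase.

The barriers at B3LYP-D3(BJ)/def2-SVP are 18.1 kcal/mol for the cyclopentyl member and 16.5 kcal/mol for the methyl member; between the two lies a gap of 1.6 kcal/mol, the methyl member being the lower.

The cyclopentyl member comes to a barrier of 25.8 kcal/mol at ωB97M-V/def2-TZVP, the methyl member to one of 25.0 kcal/mol; the gap, 0.8 kcal/mol, is too close to call.

The barriers move by +7.7 kcal/mol for the cyclopentyl member and by +8.5 kcal/mol for the methyl member between B3LYP-D3(BJ)/def2-SVP and ωB97M-V/def2-TZVP; with its sign, as the methyl member's barrier less the cyclopentyl member's, the gap reads -1.6 kcal/mol and then -0.8 kcal/mol: a move of 0.8 kcal/mol.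

Taking the counted pairs of the class together, 299 pairs of 216 reactions, the same change of level moves a barrier by 7.6 kcal/mol in the median and a pair's gap by 0.5 kcal/mol, sizes without sign; eight of ten gaps move by 0.9 kcal/mol or less; 196 of the pairs have a gap that is called at B3LYP-D3(BJ)/def2-SVP: at ωB97M-V/def2-TZVP the order is kept in 168 of these, turned round in none and too close to call in 28; this pair is one of those counted.

As for a further pair of this class, carry the gap over from B3LYP-D3(BJ)/def2-SVP to ωB97M-V/def2-TZVP unchanged and allow 0.9 kcal/mol, which covers eight cases of ten; a single barrier is another matter: its median move, 7.6 kcal/mol, is at least twice the gap's, 0.5 kcal/mol; these numbers leave aside how near either level comes to the truth.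

With 0.8 kcal/mol, the move of this pair's gap lies within the allowance of 0.9 kcal/mol; the methyl member has the lower barrier at B3LYP-D3(BJ)/def2-SVP; at ωB97M-V/def2-TZVP the two are too close to call.

How often such an estimate holds was counted on some computed cases of the class; for further cases it may hold less often.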